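`C[N-:8][N+:2]#[C:4]C(F)(F)F.[CH:3]#[CH:5]`

Reading the drawing, the groups on the reacting atoms are a methyl group on N8 and a trifluoromethyl group on C4, with a single hydrogen on each alkyne carbon: `C[N-:8][N+:2]#[C:4]C(F)(F)F.[CH:3]#[CH:5]>>C[n:8]1[n:2][c:4](C(F)(F)F)[cH:3][cH:5]1`. As drawn, from left to right, this step is a 1,3-dipolar cycloaddition of a nitrile imine to an alkyne. The nitrile imine carries its reacting atoms in an open chain, running from N8 through N2 to C4. N8 bears the negative formal charge and has two bonds as drawn, one to the methyl carbon and one to N2. N2 bears the positive formal charge and carries no substituent of its own. It is joined to C4 by a triple bond. C4 has the trifluoromethyl group as its one substituent, and the carbon of that group carries three fluorines. The alkyne is acetylene itself: C3 and C5 are joined by a triple bond, and each carries one hydrogen. The two ends of the chain are the atoms that meet the alkyne. C4 pairs with C3 and N8 pairs with C5, so two bonds form, C4-C3 and N8-C5. C4-N2 drops from a triple to a double bond as drawn, and C3-C5 drops from a triple to a double bond as drawn. Every atom of both molecules ends up in the product. The two new bonds close a neutral five-membered ring of N8, N2, C4, C3 and C5, with the formal charges on N8 and N2 gone. Gas phase, electronic energies, barriers from the separated molecules; the geometries come from B3LYP-D3(BJ)/def2-SVP. Between M06-2X/def2-TZVP and ωB97M-V/def2-TZVP this step's barrier moves by -1.4 kcal/mol: from 9.1 kcal/mol to 7.7 kcal/mol. Eight of ten of the 103 steps of its class computed alike show a move between -2.1 kcal/mol and -1.1 kcal/mol, with a median of -1.5 kcal/mol: this step lies inside that span. Add the class's median to a barrier at M06-2X/def2-TZVP: in eight of ten or more of these steps the sum lay within 0.6 kcal/mol of the barrier at ωB97M-V/def2-TZVP; on a next step of the class allow for as much. On this step itself 9.1 kcal/mol with the median added gives 7.6 kcal/mol, 0.1 kcal/mol from the 7.7 kcal/mol at ωB97M-V/def2-TZVP: within that allowance.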